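Look at the reactant `C/[C-:9]=[N+:5](\C)[C:6]#N` and read it as drawn. C9 carries the negative formal charge and one methyl group, and it is double-bonded to N5. N5 carries the positive formal charge, a methyl group of its own, and the cyano group, attached through C6. What does the product `C/[C:9]([C:6]#N)=[N:5]\C` tell you? The cyano group now stands on C9, both formal charges are gone, and the double bond between C9 and N5 is still drawn.

So which bonds must change? N5-C6 breaks and C9-C6 forms, in the same step. The cyano carbon moves from one atom to its direct neighbour, so at the saddle point the reacting atoms C9, N5 and C6 form a ring of three atoms.

Where do the geometries come from? The saddle point and the minima on both sides of it were optimised at B3LYP-D3(BJ)/def2-SVP; every other level you meet below is a single point on those geometries.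

Now you need energies, and you need to know how they are counted: what follows is electronic energy at B3LYP-D3(BJ)/def2-SVP in the gas phase wherever nothing else is named, with each barrier counted from the minimum at the reactant end of the path.

How high is the barrier for this cyano shift, and what does each level say about it? In the calculation, on the geometries optimised at B3LYP-D3(BJ)/def2-SVP, the saddle point's and those of the minima on both sides, the barrier in electronic energy above the minimum at the reactant end of the path in the gas phase comes to 31.1 kcal/mol at B3LYP-D3(BJ)/def2-SVP, 31.1 kcal/mol at B3LYP/def2-SVP and 33.6 kcal/mol at M06-2X/def2-TZVP.

And where does the path end? At the geometries' own level the step has a reaction energy of -49.6 kcal/mol in electronic energy between the minima at the two ends of the path at B3LYP-D3(BJ)/def2-SVP in the gas phase. Leave the dispersion term out and you have a reaction energy of -49.7 kcal/mol in electronic energy between the minima at the two ends of the path at B3LYP/def2-SVP//B3LYP-D3(BJ)/def2-SVP in the gas phase. The third level yields a reaction energy of -48.4 kcal/mol in electronic energy between the minima at the two ends of the path at M06-2X/def2-TZVP//B3LYP-D3(BJ)/def2-SVP in the gas phase.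

Now set the barriers against the geometries' own level. What does the dispersion term do here? You find that at B3LYP-D3(BJ)/def2-SVP, in electronic energy, the D3(BJ) dispersion term moves the barrier, counted from the minimum at the reactant end of the path, by 0.0 kcal/mol, which counts as about the same. And for the remaining level, in electronic energy in the gas phase, the change from B3LYP-D3(BJ)/def2-SVP to M06-2X/def2-TZVP//B3LYP-D3(BJ)/def2-SVP raises the barrier, counted from the minimum at the reactant end of the path, by 2.5 kcal/mol.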